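`C/[CH:8]=[N:1]/[H].C[C:5](C(N)O)=[O:3]`

Two bonds have to form, C5-H8 and O3-H1, and two have to break, C8-H8 and N1-H1. So H8 passes from C8 to C5, and H1 passes from N1 to O3. I write the partners down: `[H]/[N:1]=[CH:8]/C` gives up both hydrogens, and `C[C:5](=[O:3])C(N)O` takes them. C5-O3 drops to a single bond, and that gives `C[CH:5]([OH:3])C(N)O`. C8-N1 is drawn double on the left and triple in `C[C:8]#[N:1]`. Now I count the atoms that take part: H8, C8, N1, H1, O3, C5. At the saddle point these reacting atoms form a ring of six atoms.

That saddle point and the minima on both sides were optimised at B3LYP-D3(BJ)/def2-SVP. I fix that as my base. Every other level here is a single point on those same structures. Two questions stay open. How high is the barrier at the geometry's own level? And what does each other level give for this same saddle point?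

The level is B3LYP-D3(BJ)/def2-SVP in the gas phase and the energies are given in electronic energy, unless something else is named; a barrier is counted from the separated molecules. I start at the base. The calculation gives a 22.9 kcal/mol barrier in electronic energy above the separated molecules at B3LYP-D3(BJ)/def2-SVP in the gas phase. For the step as a whole I write down a -2.9 kcal/mol reaction energy in electronic energy between the separate, relaxed molecules of the two sides at B3LYP-D3(BJ)/def2-SVP in the gas phase.

What does the dispersion term do to the barrier here? At B3LYP-D3(BJ)/def2-SVP, in electronic energy, the D3(BJ) dispersion term lowers the barrier, counted from the separated molecules, by 5.4 kcal/mol. What stands once the term is gone? Next comes a 28.3 kcal/mol barrier in electronic energy above the separated molecules at B3LYP/def2-SVP//B3LYP-D3(BJ)/def2-SVP in the gas phase. The two sides of the step now stand at a -2.4 kcal/mol reaction energy in electronic energy between the separate, relaxed molecules of the two sides at B3LYP/def2-SVP//B3LYP-D3(BJ)/def2-SVP in the gas phase.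

I move on to a different functional and a different basis set in one move. How high is the saddle point now? I get a 28.9 kcal/mol barrier in electronic energy above the separated molecules at M06-2X/def2-TZVP//B3LYP-D3(BJ)/def2-SVP in the gas phase. How far is that from the base? Set against B3LYP-D3(BJ)/def2-SVP, M06-2X/def2-TZVP//B3LYP-D3(BJ)/def2-SVP raises the barrier, counted from the separated molecules, by 6.0 kcal/mol, both in electronic energy in the gas phase. For the two sides I note a -9.0 kcal/mol reaction energy in electronic energy between the separate, relaxed molecules of the two sides at M06-2X/def2-TZVP//B3LYP-D3(BJ)/def2-SVP in the gas phase.

One level remains, with the same basis set and another functional. How high is the saddle point here? I get a 31.2 kcal/mol barrier in electronic energy above the separated molecules at ωB97M-V/def2-TZVP//B3LYP-D3(BJ)/def2-SVP in the gas phase. And the distance from the base? Set against B3LYP-D3(BJ)/def2-SVP, ωB97M-V/def2-TZVP//B3LYP-D3(BJ)/def2-SVP raises the barrier, counted from the separated molecules, by 8.3 kcal/mol, both in electronic energy in the gas phase. For the two sides I end with a -6.1 kcal/mol reaction energy in electronic energy between the separate, relaxed molecules of the two sides at ωB97M-V/def2-TZVP//B3LYP-D3(BJ)/def2-SVP in the gas phase.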